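Read the groups on the reacting atoms straight off the drawing: `C/[N:3]=[N+:2](\C)[N-:6]C(=O)C(F)(F)F.COC(=O)O[CH:5]=[CH2:8]>>COC(=O)O[C@@H:5]1[N:3](C)[N:2](C)[N:6](C(=O)C(F)(F)F)[CH2:8]1`. The step drawn here, read from left to right, is a 1,3-dipolar cycloaddition of an azimine to an alkene.

The azimine is a chain of three nitrogens, and both ends of the chain are reacting atoms. N3 carries a methyl group and is double-bonded to N2. N2 carries another methyl group and the formal positive charge. N6 carries the formal negative charge and a trifluoroacetyl group, attached through its carbonyl carbon, and the trifluoromethyl group sits on that carbonyl carbon. The alkene is a vinyl carbonate. C5 carries one hydrogen and the methoxycarbonyloxy group, attached through an oxygen atom. C8 is a methylene end with two hydrogens.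

Two bonds form in this step. N3-C5 forms between the methyl-bearing end of the azimine and the oxygen-bearing carbon of the alkene. N6-C8 forms between the acylated nitrogen and the methylene end. N3-N2 drops to a single bond, and C5-C8 drops to a single bond. The product is a five-membered ring of three nitrogens and two carbons, running C5, N3, N2, N6, C8 and back to C5, and it has no formal charge on any nitrogen. C5 is a stereocentre in the product as drawn.

Nothing was optimised in a solvent model: the gas-phase geometries are kept, and the energy in such a model is computed on them as they are; the level is B3LYP-D3(BJ)/def2-SVP throughout, and the kind of energy is electronic; the zero of every barrier is the separated molecules. For this step a barrier of 5.9 kcal/mol in the gas phase stands beside one of 13.0 kcal/mol in a conductor-like polarizable continuum model of acetonitrile: a change of +7.1 kcal/mol. Looking at all 203 counted steps of this class, the median of the shifts is +4.1 kcal/mol, and +1.7 kcal/mol to +6.3 kcal/mol is the span of eight in ten; this step, itself counted, lies above that span. Should a further step of the class come up, the barrier in the conductor-like model of acetonitrile is estimated as the one in the gas phase plus 4.1 kcal/mol, plus or minus 2.4 kcal/mol (so far does the span reach from its median); the margin is on the shift alone, not on how true the continuum model is; with 2.4 kcal/mol of margin on 4.1 kcal/mol, eight cases of ten share the sign of the shift, while its size runs from +1.7 kcal/mol to +6.3 kcal/mol. This step's barrier by the rule is 5.9 kcal/mol plus 4.1 kcal/mol, which is 10.0 kcal/mol, beside 13.0 kcal/mol computed in the conductor-like model of acetonitrile; the two lie 3.0 kcal/mol apart, outside the margin; had nothing been added, 7.1 kcal/mol would lie between the two. The path computed for this step runs through the endo saddle point. This step's gas-phase barrier is better taken from ωB97M-V/def2-TZVP, which on the same geometries gives 16.9 kcal/mol.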